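I take the drawing as it stands: `CO[Si](OC)(OC)/[CH:2]=[CH:6]\[O:7][CH2:4][CH:5]=[CH2:1]>>CO[Si](OC)(OC)[C@@H:2]([CH2:1][CH:5]=[CH2:4])[CH:6]=[O:7]`. C2 carries the silicon with its three methoxy groups, and C2 is double-bonded to C6. C6 holds O7, and O7 holds C4. C4 is the methylene end of an allyl unit. It is joined to C5, and C5 is double-bonded to the terminal methylene C1. The silyl group sits directly on one reacting carbon, and the oxygen sits on the carbon next to it.

Now I compare the two sides. C2-C1 forms. O7-C4 breaks. C6-O7 rises to a double bond, and so does C4-C5. C2-C6 drops to a single bond, and C5-C1 drops to a single bond. In the product, C2 holds the silicon, the aldehyde carbon C6 and the allyl chain through C1.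

As drawn, from left to right, this step is a Claisen-type [3,3]-sigmatropic rearrangement of an allyl vinyl or allyl aryl ether, sulfide or amine.

I fix the geometry next. The saddle point and the minima on both sides were optimised at B3LYP-D3(BJ)/def2-SVP, and each other level is a single point on those geometries. At that saddle point the reacting atoms form a ring of six atoms, a boat.

Three questions are open. How far does the barrier shift when I leave the geometry's own level? Which way does it shift at each level? What do the barriers themselves come to?

What follows is electronic energy at B3LYP-D3(BJ)/def2-SVP in the gas phase, with each barrier counted from the reactant at its lowest located minimum, wherever nothing else is named.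

I hold the functional of the geometry and change the basis set. From B3LYP-D3(BJ)/def2-SVP to B3LYP-D3(BJ)/def2-TZVP//B3LYP-D3(BJ)/def2-SVP the barrier, counted from the reactant at its lowest located minimum, moves by 0.8 kcal/mol: the two values count as about the same; both barriers are in electronic energy in the gas phase. Now I change the functional three times, all on that same basis set. For the first of them, from B3LYP-D3(BJ)/def2-SVP to M06-2X/def2-TZVP//B3LYP-D3(BJ)/def2-SVP the barrier, counted from the reactant at its lowest located minimum, rises by 8.5 kcal/mol; both barriers are in electronic energy in the gas phase. For the second, from B3LYP-D3(BJ)/def2-SVP to PBE0-D3(BJ)/def2-TZVP//B3LYP-D3(BJ)/def2-SVP the barrier, counted from the reactant at its lowest located minimum, rises by 3.3 kcal/mol; both barriers are in electronic energy in the gas phase. For the third, from B3LYP-D3(BJ)/def2-SVP to ωB97M-V/def2-TZVP//B3LYP-D3(BJ)/def2-SVP the barrier, counted from the reactant at its lowest located minimum, rises by 6.9 kcal/mol; both barriers are in electronic energy in the gas phase. One level remains, a different functional on the basis set of the geometry. From B3LYP-D3(BJ)/def2-SVP to ωB97X-D/def2-SVP//B3LYP-D3(BJ)/def2-SVP the barrier, counted from the reactant at its lowest located minimum, rises by 7.8 kcal/mol; both barriers are in electronic energy in the gas phase.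

With the shifts settled, I write down the barriers themselves, in the same order of levels. In the calculation, the barrier in electronic energy above the reactant at its lowest located minimum in the gas phase, always with the saddle point and the minima on both sides as optimised at B3LYP-D3(BJ)/def2-SVP, comes to 29.0 kcal/mol at B3LYP-D3(BJ)/def2-SVP, 28.2 kcal/mol at B3LYP-D3(BJ)/def2-TZVP, 37.5 kcal/mol at M06-2X/def2-TZVP, 32.3 kcal/mol at PBE0-D3(BJ)/def2-TZVP, 35.9 kcal/mol at ωB97M-V/def2-TZVP and 36.8 kcal/mol at ωB97X-D/def2-SVP.

One thing is left, the product end of the path. How does the whole step come out at each level? I start with a reaction energy of -15.4 kcal/mol at B3LYP-D3(BJ)/def2-SVP in the gas phase, in electronic energy, between the reactant and the product, each at its lowest located minimum. Next stands a reaction energy of -15.2 kcal/mol at B3LYP-D3(BJ)/def2-TZVP//B3LYP-D3(BJ)/def2-SVP in the gas phase, in electronic energy, between the reactant and the product, each at its lowest located minimum. Then I note a reaction energy of -13.3 kcal/mol at M06-2X/def2-TZVP//B3LYP-D3(BJ)/def2-SVP in the gas phase, in electronic energy, between the reactant and the product, each at its lowest located minimum. After that comes a reaction energy of -16.0 kcal/mol at PBE0-D3(BJ)/def2-TZVP//B3LYP-D3(BJ)/def2-SVP in the gas phase, in electronic energy, between the reactant and the product, each at its lowest located minimum. I add a reaction energy of -15.5 kcal/mol at ωB97M-V/def2-TZVP//B3LYP-D3(BJ)/def2-SVP in the gas phase, in electronic energy, between the reactant and the product, each at its lowest located minimum. I close the list with a reaction energy of -16.8 kcal/mol at ωB97X-D/def2-SVP//B3LYP-D3(BJ)/def2-SVP in the gas phase, in electronic energy, between the reactant and the product, each at its lowest located minimum.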